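Notes to self on a pair of ring closures. As drawn, the amino member is `C/[C:3](N)=[N:2]/[C:7](C)=[CH:1]\C>>C[C:3]1(N)[N:2]=[C:7](C)[CH:1]1C` and the hydrogen member is `C/[CH:1]=[C:7](C)\[N:2]=[CH:3]\C>>C[CH:1]1[C:7](C)=[N:2][CH:3]1C`. Both reactants are open chains in which C1 is double-bonded to C7, C7 is single-bonded to N2, and N2 is double-bonded to C3. C1 and C7 each carry a methyl group, and C3 carries one too. In the product the new bond C3-C1 closes a four-membered ring. In the drawings C7-C1 drops to a single bond, C7-N2 rises to a double bond, and C3-N2 drops to a single bond. The one thing that differs is the remaining group on C3: an amino group in `C/C=C(C)\N=C(\C)N`, a hydrogen in `C/C=C(C)\N=C\C`. That position sits directly on an atom that gains a bond, at one terminus of the chain.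

What would one expect from the structures alone? The forecaster reasoned that the amino lone pair would delocalise into the double bond at the imine carbon and thereby stabilise the open reactant. It reasoned that this stabilisation would be largely lost at the transition state, where that carbon should be pyramidalising and giving up its double bond. The forecaster argued that the amino group would also push electron density onto the imine carbon and make it a poorer partner for the other terminus. It thought that a ring carbon bearing both methyl and amino would be more demanding to assemble than one bearing a hydrogen. The forecaster concluded that the hydrogen member would have the lower barrier, and it guessed a value for the gap.

Conventions before any energy: the level is B3LYP-D3/TZVP in the gas phase and the energies are given in electronic energy, unless something else is named; a barrier is counted from the reactant as the data set optimised it on its own. The energies are the RGD1 data set's own, at B3LYP-D3/TZVP; the set assigned each saddle point to its reaction with a trained classifier and reports no path followed from any of them at a DFT level; bond orders and charges are ours, at B3LYP-D3(BJ)/def2-SVP on the data set's geometries. Which member comes in below the other: the blind forecast that the hydrogen member would have the lower barrier holds: the barrier in electronic energy at B3LYP-D3/TZVP in the gas phase (above the reactant as the data set optimised it on its own) for the hydrogen member, 42.5 kcal/mol, is lower than that for the amino member, 55.3 kcal/mol. As for the size of the gap, the blind forecast of 5.0 kcal/mol for the gap by which the hydrogen member would lie below the other, both barriers taken in electronic energy at B3LYP-D3/TZVP in the gas phase (above the reactant as the data set optimised it on its own), came out 7.8 kcal/mol too small. Stated from one member to the other, the barrier in electronic energy at B3LYP-D3/TZVP in the gas phase (above the reactant as the data set optimised it on its own) of the amino member lies 12.8 kcal/mol above that of the hydrogen member.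

Now the two saddle points, side by side. In each the reacting atoms form a ring of four atoms. The changed group stands on C3. The bond to ask about is C3-C1. For how far it has changed I need a definition: bond orders are Wiberg bond orders in the IAO basis, at B3LYP-D3(BJ)/def2-SVP on the data set's geometries. On that measure, the share of its change in bond order that C3-C1 has made at the transition state of the hydrogen member, 54%, is larger than that at the transition state of the amino member, 44%. For the overall position, the transition state is central in both members. On the product side, the reaction energy in electronic energy at B3LYP-D3/TZVP in the gas phase (between the molecules of the two sides, each as the data set optimised it on its own) for the amino member, 16.4 kcal/mol, is higher than that for the hydrogen member, 6.8 kcal/mol. That leaves the length of the forming bond: C3-C1 at the transition state of the hydrogen member, 2.16 Å, is shorter than that bond at the transition state of the amino member, 2.25 Å. Does the C3-C1 distance at the transition state go along with the barrier in this pair? In this pair the lower barrier in electronic energy at B3LYP-D3/TZVP in the gas phase goes with the shorter C3-C1 distance at the transition state.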